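`N#C[C:4]1=[C:1](c2ccccc2F)[C@@H:3]2O[C@H:6]1[CH:5]=[CH:7]2`

Start with the drawing: C4 carries the cyano group, C1 carries an ortho-fluorophenyl ring, and the double bond C4-C1 joins them. Next to them stand the bridgehead carbons, C3 bonded to C1 and C6 bonded to C4, each bearing one hydrogen. The step as drawn is `N#C[C:4]1=[C:1](c2ccccc2F)[C@@H:3]2O[C@H:6]1[CH:5]=[CH:7]2>>N#C[C:4]#[C:1]c1ccccc1F.o1[cH:3][cH:7][cH:5][cH:6]1`. As drawn, from left to right, this step is a retro-Diels-Alder loss of an alkyne from a 7-oxanorbornadiene to a furan.

On the left stands one neutral bicyclic molecule, `N#C[C:4]1=[C:1](c2ccccc2F)[C@H:3]2[CH:7]=[CH:5][C@@H:6]1O2`. Its carbon skeleton is a six-membered ring spanned by a one-atom oxygen bridge, and that ring has two double bonds. The second double bond, C7-C5, has only hydrogens on its carbons, so the two alkene units of the bicycle differ: one is fully substituted, the other bears no substituent.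

On the right stand two neutral molecules: the alkyne `N#CC#Cc1ccccc1F`, an aryl cyano acetylene, and furan, `c1ccoc1`, a five-membered ring of four carbons and one oxygen.

Two bonds break, C3-C1 and C6-C4, and both are single bonds from a bridgehead to the substituted alkene unit. No new bond joins atoms that were apart on the left. C4-C1 rises to a triple bond. In the ring that becomes furan, C3-C7 rises to a double bond, C5-C6 rises to a double bond, and C7-C5 drops to a single bond. The furan carries four hydrogens and nothing else, and both substituents end up on the alkyne.

Both reaction energies are taken between the separate, relaxed molecules of the two sides, the reactant side's energy being taken off the product side's; in this class one molecule becomes two; the geometries, the harmonic frequencies and the energies all come from one level, B3LYP-D3(BJ)/def2-SVP in the gas phase. This step's reaction energy: 14.8 kcal/mol in electronic energy, 11.8 kcal/mol with zero-point energy; the correction is -3.0 kcal/mol. Every vibration keeps some energy even at absolute zero, its zero-point energy; two molecules made from one have fewer vibrations together than the one had. Over 8,144 computed steps of every class in which one molecule becomes two (up to 24 non-hydrogen atoms), the median correction is -3.8 kcal/mol, four in five from -5.0 kcal/mol to -2.4 kcal/mol; for a step whose class is not counted, that gives: electronic reaction energy less 3.8 kcal/mol, margin 1.4 kcal/mol. In this one class 242 steps are counted: median correction -3.8 kcal/mol, four fifths of them between -4.4 kcal/mol and -3.0 kcal/mol; the step told here stands at the upper end of that range. For a further step of the class: take 3.8 kcal/mol off its electronic reaction energy to obtain the one with zero-point energy; margin 0.8 kcal/mol (how far that range reaches from its median); neither margin says how accurate a reaction energy is at this level: each measures the spread of the correction. On this step, by the count of molecules alone, 14.8 kcal/mol less 3.8 kcal/mol gives 11.0 kcal/mol, 0.8 kcal/mol from the computed 11.8 kcal/mol: inside the count's margin of 1.4 kcal/mol. The class's rule, worked likewise: 14.8 kcal/mol less 3.8 kcal/mol gives 11.0 kcal/mol, 0.8 kcal/mol from the computed 11.8 kcal/mol, inside the class's margin of 0.8 kcal/mol; of the two rules neither lands nearer.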